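Which new bond gets there first in this step, the one to boron or the one to chlorine? Let us write the step on the board: `Fc1cccc(C[C:1]#[CH:4])c1.Cl[B:9](Cl)[Cl:2]>>Fc1cccc(C/[C:1](=[CH:4]/[Cl:2])[B:9](Cl)Cl)c1`.

The step drawn here, read from left to right, is a haloboration of an alkyne, boron and the halogen adding to one side over four centres.

Partner A is `[CH:4]#[C:1]Cc1cccc(F)c1`, which bears C1 and C4, and partner B is `Cl[B:9](Cl)[Cl:2]`, which bears Cl2 and B9.

We begin by reading the drawing. C1 is the inner carbon of the alkyne and carries the methylene link to the fluorinated ring, while C4 is the terminal carbon and carries its hydrogen. B9 holds three chlorines, and Cl2 is the one that moves. On the right, C1 carries boron, C4 carries Cl2, and B9 keeps two chlorines. So C1-B9 forms, C4-Cl2 forms and B9-Cl2 breaks, all in the same step, and the triple bond between C1 and C4 is drawn as a double bond in the product.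

Three questions stand open. Which partner gives electrons to the other? How far has each bond come at the saddle point? And how high is the climb?

We start with the electrons, where two orbital pairings are on offer. The gap from the HOMO of partner A to the LUMO of partner B at B3LYP-D3(BJ)/def2-SVP, 5.4 eV, is smaller than the gap from the HOMO of partner B to the LUMO of partner A at B3LYP-D3(BJ)/def2-SVP, 7.9 eV. We fix our terms now: charges are IAO charges and bond orders are Wiberg bond orders in the IAO basis, at B3LYP-D3(BJ)/def2-SVP. As for the charge, partner A has given up 0.32 e of charge at the transition state, and partner B has taken up 0.32 e of charge at the transition state. Now the terminal carbon: C4 carries -0.23 e on C4 at the reactant end of the path and then 0.01 e on C4 at the transition state.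

Next we turn to the saddle point itself. The optimised structure has C1-B9 at 1.71 Å and C4-Cl2 at 2.44 Å and B9-Cl2 at 1.93 Å. Beside these we set C1-B9 measuring 1.56 Å and C4-Cl2 measuring 1.73 Å at the product end of the path, and B9-Cl2 measuring 1.75 Å at the reactant end of the path.

How far has each bond come? C1-B9 has covered 64% of the way to its product bond order at the transition state, C4-Cl2 has covered 24% of the way to its product bond order, and B9-Cl2 has covered 33% of the way to its product bond order. On average the three forming and breaking bonds stand at 40% of their change in bond order, and this is a central transition state.

Back to our opening question: along the path C1-B9 changes before C4-Cl2, and along the path B9-Cl2 lags behind C1-B9. Along the path C4-Cl2 and B9-Cl2 change together, and along the path the bonds change in one stage.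

For the height of the climb, here the level is ωB97M-V/def2-TZVP//B3LYP-D3(BJ)/def2-SVP in the gas phase, energies are told in electronic energy and a barrier is measured from the complex of the two partners, save where something else is named. The calculation gives a barrier of 24.1 kcal/mol at ωB97M-V/def2-TZVP//B3LYP-D3(BJ)/def2-SVP in the gas phase, in electronic energy, above the complex of the two partners. The step ends with a reaction energy of -11.7 kcal/mol at ωB97M-V/def2-TZVP//B3LYP-D3(BJ)/def2-SVP in the gas phase, in electronic energy, between the minima at the two ends of the path.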